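How large is the gap between the barrier of this step in two kinds of calculation, and what do I allow for on a next step of its class?

Let us read the groups on and next to the reacting atoms straight from the drawing: `C[CH:1](N)[NH:7][C:2](C)(C)[CH2:5]C>>C/[C:1](N)=[NH+:7]\[C-:2](C)C.C[CH3:5]`.

By its class are meant the steps of two public data sets, computed anew, that share its pattern of bonds formed, broken and changed in order between the same elements.

The reactant `C[CH2:5][C:2](C)(C)[NH:7][CH:1](C)N` is one open-chain molecule with no ring in it and no formal charge on any atom. Its middle is the nitrogen N7, which carries one hydrogen and joins two carbons, C1 and C2. C1 bears a methyl group, an amino group and the hydrogen H1, so four different partners meet on that carbon, N7 among them. C2 bears no hydrogen at all: it has two methyl groups and an ethyl group, and the methylene carbon of that ethyl group is C5. C5 carries a methyl group and two hydrogens beyond its bond to C2.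

Now take the changes one at a time. H1 must leave C1, so the C1-H1 bond breaks. The ethyl group must leave C2, so the C2-C5 bond breaks. H1 ends up on C5, so the C5-H1 bond forms in the same step. In the reactant these two carbons are linked through N7 and C2, and H1 passes from one to the other.

One molecule gives two. The first product is ethane, `C[CH3:5]`, where C5 now bears the former H1. The second is `C/[C:1](N)=[NH+:7]\[C-:2](C)C`: C1 is drawn with a double bond to N7, N7 bears a formal positive charge, and C2 bears a formal negative charge.

Electronic energies in the gas phase, barriers from the minimum at the reactant end of the path; both levels on geometries from B3LYP-D3(BJ)/def2-SVP.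

From B3LYP/def2-SVP to B3LYP-D3(BJ)/def2-SVP this step's barrier goes from 76.1 kcal/mol to 75.9 kcal/mol: by -0.2 kcal/mol.

Of its class 79 steps are computed alike: for them that move has a median of -0.2 kcal/mol, and eight of ten lie between -0.6 kcal/mol and +0.7 kcal/mol: this step lies inside that span.

Between B3LYP/def2-SVP and B3LYP-D3(BJ)/def2-SVP the class's median move is small, -0.2 kcal/mol: on a next step of this class computed alike it is the allowance that counts: 0.9 kcal/mol around the barrier at B3LYP/def2-SVP with the median added, as in eight of ten or more of these steps.

On this step itself 76.1 kcal/mol with the median added gives 75.9 kcal/mol, 0.0 kcal/mol from the 75.9 kcal/mol at B3LYP-D3(BJ)/def2-SVP: within that allowance; without the median added the miss is 0.2 kcal/mol; this step is itself among the 79 steps counted. On the same geometries the more reliable ωB97M-V/def2-TZVP gives this step a barrier of 85.1 kcal/mol.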